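The groups at the reacting atoms can be read straight off the drawing: `C[C:5](=[O:3])/[CH:4]=[CH:8]\[O:1][SiH2:9]c1ccc(C#N)cc1>>C/[C:5]([O:3][SiH2:9]c1ccc(C#N)cc1)=[CH:4]/[CH:8]=[O:1]`. As drawn, from left to right, this step is a 1,5-shift of a silyl group between the two oxygens of a silyl enol ether of a 1,3-dicarbonyl compound.

On the left, C5 is a ketone carbon: it carries a methyl group, is double-bonded to O3 and is joined by a single bond to C4. C4 and C8 are the two carbons of a carbon-carbon double bond, and each of them carries one hydrogen. C8 also bears O1, an enol ether oxygen, and O1 is joined to the silicon Si9. Si9 has two hydrogens on it and a phenyl ring, and that ring has a cyano group on the carbon opposite the silicon. The drawn double bond places C5 and O1 on the same side, and the chain C5, C4, C8 carries one oxygen at each end: O3 free of silicon, O1 bonded to it. The silicon with its two hydrogens and its cyanophenyl group is the part that changes partner; the methyl group, the hydrogens on C4 and C8 and the cyano group stay where they are drawn.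

O3-Si9 forms and O1-Si9 breaks. C5-C4 rises to a double bond and C8-O1 rises to a double bond. O3-C5 drops to a single bond and C4-C8 drops to a single bond. The new molecule has a silyl enol ether oxygen, O3, on C5 beside the methyl group, and C8 now bears a hydrogen and a doubly bonded O1, an aldehyde. In it O3 and C8 stand on the same side of the new double bond.

The geometries come from B3LYP-D3(BJ)/def2-SVP; the barriers, electronic energies in the gas phase, count from the reactant at its lowest located minimum. From M06-2X/def2-TZVP to ωB97M-V/def2-TZVP this step's barrier goes from 4.7 kcal/mol to 3.6 kcal/mol: by -1.1 kcal/mol. The 96 steps of its class computed alike show -1.3 kcal/mol in the median for that change, eight of ten between -1.8 kcal/mol and -0.6 kcal/mol: this step lies inside that span. In eight of ten or more of these steps the class's median, added to the barrier at M06-2X/def2-TZVP, gave the barrier at ωB97M-V/def2-TZVP to within 0.7 kcal/mol: on a next step of the class computed alike allow for that much. For this step the sum is 3.4 kcal/mol and the barrier at ωB97M-V/def2-TZVP 3.6 kcal/mol: 0.2 kcal/mol apart, within the allowance; with nothing added the two barriers lie 1.1 kcal/mol apart; this step is itself among the 96 steps counted.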